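How far apart do two kinds of calculation put the barrier of a step like this one, and what do I allow for on the next one?

Start by reading the groups off the drawing: `[H]/N=[C:3](\[CH:9]=[CH2:7])[CH:4](ON)[CH3:8]>>N=[C:3]=[CH:9][CH3:7].NO[CH:4]=[CH2:8]`. A class here gathers steps in which the same bonds change; in this step a carbon-hydrogen bond forms, a carbon-carbon bond breaks, a carbon-hydrogen bond breaks, two carbon-carbon single bonds become double bonds and a carbon-carbon double bond becomes a single bond; its fellow members are steps that start from one molecule, from two public data sets, recomputed here. In the steps of one class the same bonds change and the same ones share an atom; the members have at most 10 non-hydrogen atoms.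

In the reactant, C3 carries the imine nitrogen with its hydrogen, and also the vinyl group made up of C9 and its methylene end C7. Its neighbour C4 carries one hydrogen, an aminooxy group attached through oxygen, and the methyl carbon C8, and H8 is one of the hydrogens on that methyl carbon. The reacting atoms thus run along the chain C8, C4, C3, C9, C7, with H8 at one end.

C3-C4 breaks, and the one molecule comes apart into two. C8-H8 breaks and C7-H8 forms, which carries H8 across to the vinyl end. C4-C8 rises to a double bond, C9-C3 rises to a double bond, and C9-C7 drops to a single bond. At the saddle point the reacting atoms H8, C7, C9, C3, C4 and C8 form a ring of six atoms.

The products are a ketenimine, where C3 stands between two double bonds and C7 is now a methyl carbon, and an ethene whose C4 bears the aminooxy group.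

Geometries from B3LYP-D3(BJ)/def2-SVP; on them electronic energies in the gas phase, barriers from the minimum at the reactant end of the path. This step's barrier reads 64.3 kcal/mol at B3LYP-D3(BJ)/def2-SVP and 70.9 kcal/mol at ωB97M-V/def2-TZVP, a move by +6.6 kcal/mol. For that change the class's median is +6.9 kcal/mol over 50 steps computed alike; eight of ten lie between +5.2 kcal/mol and +10.1 kcal/mol; this step lies inside that span. For a next step of this class computed alike: add the class's median to the barrier at B3LYP-D3(BJ)/def2-SVP and allow for 3.2 kcal/mol: in eight of ten or more of these steps the sum lay that near the barrier at ωB97M-V/def2-TZVP. With nothing added this step's barrier at B3LYP-D3(BJ)/def2-SVP lies 6.6 kcal/mol from the one at ωB97M-V/def2-TZVP; the class's median brings it to 71.2 kcal/mol, which is 0.3 kcal/mol off: within the allowance. This step is itself among the 50 steps counted.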